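I read the drawing first. The cyanomethyl member starts from `C[C:4](=O)[O:1]/[CH:3]=[C:2](/CC#N)[C:5](C)=[O:7]`, the trifluoromethyl member from `C[C:4](=O)[O:1]/[CH:3]=[C:2](/C(F)(F)F)[C:5](C)=[O:7]`. O1 joins the acetyl carbon C4 to C3. O7 is the ketone oxygen on C5, and C5 carries a methyl group. C2 stands between C3 and C5 and is double-bonded to C3. That is where the one change sits: a cyanomethyl group on C2 in one member, a trifluoromethyl group in the other. C2 is bonded to neither oxygen, and neither group touches C4. Now the step as drawn: `C[C:4](=O)[O:1]/[CH:3]=[C:2](/CC#N)[C:5](C)=[O:7]>>C[C:4](=O)[O:7]/[C:5](C)=[C:2](/CC#N)[CH:3]=[O:1]`. I see the acetyl group move from one oxygen to the other. O7-C4 forms and O1-C4 breaks. C2-C3 and C5-O7 drop to single bonds, and C5-C2 and O1-C3 rise to double bonds.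

What should the change do? The forecaster reasoned that C4 would carry positive charge at the transition state and that negative charge would spread over O1, C2 and O7. The forecaster argued that a trifluoromethyl group directly on C2 would pull electron density strongly and would stabilize that charge. The cyanomethyl group should pull more weakly because a methylene carbon would insulate its cyano group from C2. The forecaster concluded that the trifluoromethyl member would have the lower barrier and guessed a figure for the gap.

Unless something else is named, an energy here is an electronic energy at ωB97M-V/def2-TZVP on geometries from B3LYP-D3(BJ)/def2-SVP in the gas phase, and a barrier is counted from the reactant at its lowest located minimum. First, the direction of the effect: the blind forecast that the trifluoromethyl member would have the lower barrier holds: the barrier in electronic energy above the reactant at its lowest located minimum at ωB97M-V/def2-TZVP//B3LYP-D3(BJ)/def2-SVP in the gas phase for the cyanomethyl member, 20.0 kcal/mol, is higher than that for the trifluoromethyl member, 15.1 kcal/mol. Now the gap itself. The barrier in electronic energy above the reactant at its lowest located minimum at ωB97M-V/def2-TZVP//B3LYP-D3(BJ)/def2-SVP in the gas phase of the trifluoromethyl member lies 4.9 kcal/mol below that of the cyanomethyl member. The blind forecast of 2.0 kcal/mol for the gap by which the trifluoromethyl member would lie below the other, both barriers taken in electronic energy above the reactant at its lowest located minimum at ωB97M-V/def2-TZVP//B3LYP-D3(BJ)/def2-SVP in the gas phase, came out 2.9 kcal/mol too small.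

I go to the transition states. By bond order is meant the Wiberg bond order in the IAO basis, by charge the IAO charge, at B3LYP-D3(BJ)/def2-SVP. I stay with the two bonds at C4, the forming one and the breaking one. O7-C4 at the transition state of the cyanomethyl member, 1.76 Å, and O1-C4, 1.78 Å, are about the same. O7-C4 at the transition state of the trifluoromethyl member, 1.76 Å, is shorter than O1-C4, 1.80 Å. Now I widen the view to the charges on the reacting atoms as well. The two members are about the same in the O7-C4 distance, the O1-C4 distance, the charge on O7, the charge on O1 and the charge on C4, all at the transition state. Where do the two saddle points stand on the path? The transition state is central in both members. Where does the step end? The reaction energy in electronic energy between the reactant and the product, each at its lowest located minimum at ωB97M-V/def2-TZVP//B3LYP-D3(BJ)/def2-SVP in the gas phase for the cyanomethyl member, 3.8 kcal/mol, and that for the trifluoromethyl member, 3.5 kcal/mol, are about the same. I finish at the level that gave the geometries. The barrier in electronic energy above the reactant at its lowest located minimum at B3LYP-D3(BJ)/def2-SVP in the gas phase for the trifluoromethyl member, 12.4 kcal/mol, is lower than that for the cyanomethyl member, 18.0 kcal/mol.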